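Notes to self on the ring expansion `C=[C:8]1N[CH:3]1[CH:6]=[C:9]=[NH:5]>>[H]/[N:5]=[C:9]1\[CH:6]=[CH:3]N[C:8]1=C`.

On seeing the structures, the forecaster thought of a shift of one carbon across a three-atom unit. What the drawing shows: the reactant `C=[C:8]1N[CH:3]1[CH:6]=[C:9]=[NH:5]` has a three-membered ring made of C8, the ring nitrogen and C3. C8 carries an exocyclic methylene group. C3 carries the chain C6, C9, N5. In the product `[H]/[N:5]=[C:9]1\[CH:6]=[CH:3]N[C:8]1=C` the ring has five members. C8-C3 breaks and C8-C9 forms, so C8 moves from one end of the C3, C6, C9 unit to the other.

The forecaster reasoned that opening the small ring should push the reaction along. It reasoned that the ring nitrogen would help C3 as C8 leaves, and that N5 would help C6 take up negative character. The forecaster judged C9 to be a good landing place for C8, so that the new bond could start while the old one was still partly there. Against that, the forecaster argued that sliding C8 from one terminus to the other should cost something in geometry. The barrier was expected to come out as a balance of these two sides. For the geometry, the forecaster assumed that a bond of a three-membered ring would need a long stretch to break, and that the forming contact would still be long at that point. The forecaster thought the energy release should pull the transition state toward the reactant side, but it concluded that the stretching would offset this and guessed a central transition state.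

Now the calculation, starting with geometry. In the starting minimum the optimised structure has a C8-C3 distance of 1.46 Å at the reactant end of the path. At the saddle point this ring bond shows a C8-C3 distance of 1.74 Å at the transition state. On that bond, the forecast of 2.10 Å for C8-C3 was 0.36 Å too long. The other contact to look at is the one from C8 to the chain, and the saddle point has a C8-C9 distance of 2.07 Å. The forecast of 2.35 Å for C8-C9 was 0.28 Å too long. For reference, the finished bond corresponds to a C8-C9 distance of 1.51 Å at the product end of the path. The vibrational analysis finds a single imaginary frequency of 833i cm-1, and within that mode C8-C9 makes up 54% of the stretching of the two forming and breaking bonds in the imaginary mode.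

A word on definitions for what comes next: by bond order is meant the Wiberg bond order in the IAO basis, by charge the IAO charge, at B3LYP-D3(BJ)/def2-SVP. How far has each bond come? For the new bond, C8-C9 has made 37% of its change in bond order at the transition state. For the ring bond, C8-C3 has made 42% of its change in bond order. The mean is worth writing down too: on average the two forming and breaking bonds stand at 39% of their change in bond order. The two bonds inside the chain stand as C3-C6 with a bond order of 1.24 and C9-C6 with a bond order of 1.50. As to where the saddle point sits along the path, the blind forecast that the transition state would be central does not hold: this is an early transition state.

Energies come at the end of these notes. Convention: energies are given in electronic energy at ωB97M-V/def2-TZVP//B3LYP-D3(BJ)/def2-SVP in the gas phase, unless something else is named, and a barrier is counted from the minimum at the reactant end of the path. From minimum to minimum the computed path has a reaction energy in electronic energy between the minima at the two ends of the path at ωB97M-V/def2-TZVP//B3LYP-D3(BJ)/def2-SVP in the gas phase that comes to -51.4 kcal/mol. The climb to the saddle point is a barrier in electronic energy above the minimum at the reactant end of the path at ωB97M-V/def2-TZVP//B3LYP-D3(BJ)/def2-SVP in the gas phase that comes to 50.7 kcal/mol. For the height, the blind forecast of 27.0 kcal/mol for the barrier in electronic energy above the minimum at the reactant end of the path at ωB97M-V/def2-TZVP//B3LYP-D3(BJ)/def2-SVP in the gas phase was 23.7 kcal/mol too low.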